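`C(n1c(cc[n:3]c1)=O)[C@]1(O[C@H]2CCCN[C@H]2C1)O.C=C[CH2:5][Br:4]`

Two bonds concern us on this board, N3-C5 and C5-Br4, in `C(n1c(cc[n:3]c1)=O)[C@]1(O[C@H]2CCCN[C@H]2C1)O.C=C[CH2:5][Br:4]>>[CH2:5]([n+:3]1cn(C[C@]2(O[C@@H]3[C@@H](NCCC3)C2)O)c(=O)cc1)C=C.[Br-:4]`. N3-C5 forms and C5-Br4 breaks. In the reactants, N3 is the ring nitrogen that bears no substituent, and C5 is the methylene carbon of the allyl bromide, bonded to Br4. In the products, N3 bears C5 and a formal positive charge, and Br4 stands alone as bromide. The heteroring of the substrate has six atoms, two of them nitrogen. The change drawn is a halide displacement at carbon by a pyridine-type nitrogen.

So let us ask what we mean by the barrier of this step. Does one saddle point carry one number? Which kind of energy do we quote, and where do we put the zero?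

Before any figure goes up, we fix our terms: gas-phase electronic energy is meant, measured from the separated molecules, where nothing else is named. Both energies and geometries were taken from a neural network potential, OrbMol v2. For this step the computation shows a 27.5 kcal/mol barrier, in electronic energy, above the isolated molecules. The barrier belongs to a single initial conformer.

Now we move from the bare electronic energy to free energy. In the treatment of low modes after Grimme, each vibration's entropy lies between that of a harmonic oscillator and that of a free rotor, and the softer the vibration, the closer it comes to the rotor, while zero-point energy and enthalpy stay harmonic. In free energy (298 K, 1 atm, low modes treated after Grimme), the barrier from the separate molecules is 14.1 kcal/mol higher than in electronic energy. Our second number for the same saddle point is a 41.6 kcal/mol barrier, in free energy, above the separated molecules.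

That leaves the zero. Two partners offer us two places to put it, apart or joined, and we ask how far these lie from each other. The electronic barrier is 5.8 kcal/mol higher from the complex of both partners than from the separated molecules. On the board we now write a 33.3 kcal/mol barrier, in electronic energy, above the partners' complex. Beside it goes a 34.5 kcal/mol barrier, in free energy, above the two partners' complex. The potential aims to copy ωB97M-V in def2-TZVPD.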